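Look at the two molecules before anything else. The azide `C[Si](C)(C)[N:2]=[N+:7]=[N-:6]` carries a trimethylsilyl group on N2, with N7 in the middle and N6 at the free end. The alkyne `Cl[C:8]#[CH:9]` carries a chlorine atom on C8 and a hydrogen atom on C9. Both ends of each partner differ, so the alkyne can meet the azide in two orientations.

Which bonds does each orientation make? On the substituted carbon at substituted nitrogen path, N2-C8 forms and N6-C9 forms, which gives `C[Si](C)(C)[n:2]1[n:7][n:6][cH:9][c:8]1Cl`. On the substituted carbon at terminal nitrogen path, N2-C9 forms and N6-C8 forms, which gives `C[Si](C)(C)n1cc(Cl)nn1`. In both cases the reacting atoms form a ring of five atoms at the transition state.

What would you say from the structures alone? The forecaster reasoned that silicon pushes charge into the azide, and it mistook N6 for the nucleophilic end, which in an azide is the substituted nitrogen, here N2. It likewise mistook N2 for the electrophilic end of the azide, which is the terminal nitrogen, N6. The forecaster thought that chlorine donates a lone pair into the triple bond, so that C9 would be the nucleophilic carbon and C8 the electrophilic one. On these premises, the matched pairing was expected to be N6 with C8 and N2 with C9. The forecaster argued that chlorine and the silyl group would be pressed side by side on the other path. The forecaster expected that the substituted carbon at terminal nitrogen path would have the lower barrier, and it expected a clear gap between the two.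

A word on conventions: unless something else is named, an energy here is an electronic energy at ωB97M-V/def2-TZVP on geometries from B3LYP-D3(BJ)/def2-SVP in the gas phase, and a barrier is counted from the separated molecules. Now the ranking of the two barriers. The blind forecast that the substituted carbon at terminal nitrogen path would have the lower barrier does not hold: the barrier in electronic energy above the separated molecules at ωB97M-V/def2-TZVP//B3LYP-D3(BJ)/def2-SVP in the gas phase on the substituted carbon at terminal nitrogen path, 23.0 kcal/mol, is higher than that on the substituted carbon at substituted nitrogen path, 21.9 kcal/mol. As for the size of the split, the blind forecast of 2.5 kcal/mol for the gap by which the substituted carbon at terminal nitrogen path would lie below the other, both barriers taken in electronic energy above the separated molecules at ωB97M-V/def2-TZVP//B3LYP-D3(BJ)/def2-SVP in the gas phase, came out 3.6 kcal/mol too large.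

You now have both barriers from the common zero. In the calculation, the barrier in electronic energy above the separated molecules at ωB97M-V/def2-TZVP//B3LYP-D3(BJ)/def2-SVP in the gas phase of the substituted carbon at substituted nitrogen path lies 1.1 kcal/mol below that of the substituted carbon at terminal nitrogen path. On these electronic energies, the substituted carbon at substituted nitrogen path is favoured over the substituted carbon at terminal nitrogen path, of the paths computed.

How far have the new bonds come at each saddle point? One definition is needed here: by bond order is meant the Wiberg bond order in the IAO basis, at B3LYP-D3(BJ)/def2-SVP. Take the path that puts chlorine beside the silyl group: N2-C8 has covered 24% of the way to its product bond order at the transition state of the substituted carbon at substituted nitrogen path, and N6-C9 has covered 22% of the way to its product bond order. N2-C8 and N6-C9 are about equally far along at the transition state of the substituted carbon at substituted nitrogen path. Turn to the other orientation: N2-C9 has covered 24% of the way to its product bond order at the transition state of the substituted carbon at terminal nitrogen path, and N6-C8 has covered 21% of the way to its product bond order. N2-C9 and N6-C8 are about equally far along at the transition state of the substituted carbon at terminal nitrogen path. Where along the way do these saddle points lie? The transition state is early in both paths. Set side by side, the two paths are about the same in the mean share of their change in bond order that the two forming bonds have made and the synchronicity, all at the transition state.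

What about the products? For the two triazoles, the reaction energy in electronic energy between the separate, relaxed molecules of the two sides at ωB97M-V/def2-TZVP//B3LYP-D3(BJ)/def2-SVP in the gas phase on the substituted carbon at terminal nitrogen path, -72.3 kcal/mol, and that on the substituted carbon at substituted nitrogen path, -71.4 kcal/mol, are about the same.

One check remains, the barriers at the level of the geometries themselves: the barrier in electronic energy above the separated molecules at B3LYP-D3(BJ)/def2-SVP in the gas phase on the substituted carbon at substituted nitrogen path, 15.5 kcal/mol, is lower than that on the substituted carbon at terminal nitrogen path, 18.1 kcal/mol.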